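In the reaction `CCc1c[c:1]c(OC[CH:9]=[CH2:5])c(c1)C(=O)c1ccncc1>>C(c1cc(c2OC[C@H:9]([CH2:5])[c:1]2c1)C(c1ccncc1)=O)C`, C1 is the radical carbon of a benzene ring, and it carries no hydrogen. One ring neighbour of C1 bears the oxygen of the allyl ether, and the other bears a hydrogen. The allyl group is joined to that oxygen through its methylene carbon. This methylene carbon is bonded to C9, and C9 is double-bonded to the terminal carbon C5. The ring carbon beyond the oxygen-bearing one carries a ketone, whose carbonyl group links the benzene ring to a pyridine ring, and an ethyl group sits elsewhere on the benzene ring.

The step is a closure of a five-membered ring by an aryl radical onto an allyl group.

As drawn, one bond forms, C9-C1, and C5-C9 becomes a single bond. The new ring contains C1, C9, the methylene carbon, the oxygen and the oxygen-bearing ring carbon, and in the product the radical stands on C5.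

Two kinds of question remain open. How long is the forming bond at the saddle point, and does C5-C9 there stand nearer its length in the reactant or its length in the product? How large is the barrier, and where does the step finish?

The transition state shows C9-C1 of length 2.31 Å in the transition structure and a C5-C9 distance of 1.34 Å at the transition state. For comparison, the structures on either side carry a C5-C9 distance of 1.32 Å at the path's start and a C5-C9 distance of 1.48 Å in the path's last minimum. The new bond itself shows C9-C1 at 1.52 Å in the path's last minimum.

Now the energies: the measure is gas-phase free energy (low modes treated after Grimme, 1 atm and 298 K), from the minimum on the reactant side. The source of both geometries and energies is OrbMol v2, which is a neural network potential. The step has a barrier that comes to 2.8 kcal/mol. For the step as a whole, the computation shows a reaction energy that comes to -33.4 kcal/mol between the path's two minima. The barrier rests on one initial conformer. The potential aims to copy ωB97M-V with def2-TZVPD.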